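`Fc1cc(F)cc([C@H:7]2O[CH2:5][CH:3]=[CH:6]2)c1`

The bonds to name are H7-H5, which has to be made, and H7-C7 and C5-H5, which have to be broken; read them off this reaction: `Fc1cc(F)cc([C@H:7]2O[CH2:5][CH:3]=[CH:6]2)c1>>Fc1cc(F)cc(-[c:7]2o[cH:5][cH:3][cH:6]2)c1.[H][H]`. As drawn, from left to right, this step is a loss of dihydrogen from a five-membered ring (a 1,4-elimination across the ring). What is the reactant? You are looking at a dihydrofuran: a five-membered ring of the oxygen, C7, C6, C3 and C5, with its one carbon-carbon double bond between C3 and C6. Where do the two departing hydrogens sit? H7 is on C7, a stereocentre that also bears the ring oxygen, C6 and a phenyl ring with fluorines at both meta positions. H5 is on C5, a methylene carbon that carries a second hydrogen and is bonded to the ring oxygen and C3. What do you get? Two molecules: dihydrogen and a furan. In the furan, C7-C6 and C3-C5 rise to double bonds and C6-C3 drops to a single bond; C7 bears the aryl group and no hydrogen, and C5 bears one hydrogen. Geometries from B3LYP-D3(BJ)/def2-SVP; on them electronic energies in the gas phase, barriers from the reactant at its lowest located minimum. 53.4 kcal/mol at M06-2X/def2-TZVP, 52.3 kcal/mol at ωB97M-V/def2-TZVP: this step's barrier moves by -1.1 kcal/mol between the two. The moves of 266 steps computed alike in its class have the median -1.1 kcal/mol; eight of ten of those steps lie between -1.7 kcal/mol and -0.9 kcal/mol: this step lies inside that span. On a next step computed alike the M06-2X/def2-TZVP barrier and the class's median together estimate the barrier that ωB97M-V/def2-TZVP would give, allowance 0.6 kcal/mol: the sum lay that near in eight of ten or more of the steps counted. If nothing is added, this step's barrier at M06-2X/def2-TZVP is 1.1 kcal/mol off the one at ωB97M-V/def2-TZVP; adding the median gives 52.3 kcal/mol and leaves 0.0 kcal/mol: within the allowance. This step is itself among the 266 steps counted.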